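Question: in the step `C/[CH:7]=[N+:9](/C)[O-:3].C/[N:5]=[CH:6]/CC(F)(F)F>>C[C@H:7]1[N:9](C)[O:3][C@H:6](CC(F)(F)F)[N:5]1C`, what stands at the reacting atoms, and which bonds are new on the product side and which are gone?

C7 carries a methyl group and a hydrogen, N9 carries a methyl group, N5 carries a methyl group, and C6 carries a hydrogen and a methylene group that bears a trifluoromethyl group.

As drawn, from left to right, this step is a 1,3-dipolar cycloaddition of a nitrone to an imine.

The nitrone is neutral overall and is drawn with two formal charges, positive on N9 and negative on O3, with N9 joined to O3 by a single bond and to C7 by a double bond. The imine is an uncharged molecule whose double bond joins N5 and C6. The product is one uncharged molecule with no formal charge on N9 or O3, built on a saturated five-membered ring of two carbons, two nitrogens and one oxygen.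

Two bonds form: C7-N5, which joins the nitrone's carbon to the imine's nitrogen, and O3-C6, which joins the nitrone's oxygen to the imine's carbon. C7-N9 drops to a single bond, and N5-C6 drops to a single bond. C7 and C6 are both drawn with a defined configuration in the product.

A reaction energy is the difference between the separate, relaxed molecules of the two sides; one set of geometries, optimised at B3LYP-D3(BJ)/def2-SVP, serves both levels; the energies are electronic, in the gas phase.

This step's reaction energy reads -21.7 kcal/mol at B3LYP-D3(BJ)/def2-SVP and -24.6 kcal/mol at ωB97M-V/def2-TZVP; that is a shift of -2.9 kcal/mol.

Over 73 counted steps of this class, the median shift is -2.9 kcal/mol, with eight of ten between -5.4 kcal/mol and -1.5 kcal/mol; this step, one of those counted, lies inside that span.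

For a further step of this class, its reaction energy at B3LYP-D3(BJ)/def2-SVP less 2.9 kcal/mol stands for the one at ωB97M-V/def2-TZVP, allowing 2.5 kcal/mol (how far that span reaches from its median); the margin is on the shift between the two levels alone, not on how accurate either level is.

On this step -21.7 kcal/mol less 2.9 kcal/mol gives -24.6 kcal/mol, which is the value computed at ωB97M-V/def2-TZVP to the tenth.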